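Start with what sits where in `C[S@@:9](=[N:2]C(=O)c1ccoc1)[CH:3]1CCC[CH2:4]1>>C[S:9][NH:2]C(=O)c1ccoc1.C1C[CH:3]=[CH:4]C1`. On the left, sulfur S9 bears a methyl group and is drawn with a double bond to N2. N2 bears an acyl group, a carbonyl joined to a furan ring. C3 is the ring carbon bonded to S9, and its neighbour C4 carries H4. That ring is a cyclopentane with nothing else on it. On the right, the former H4 sits on N2, S9 keeps its methyl group and its link to N2, and the ring leaves as cyclopentene. H4-C4 breaks, C3-S9 breaks and H4-N2 forms, while C4-C3 rises to a double bond and S9-N2 drops to a single bond.

The step drawn here, read from left to right, is a syn elimination of a sulfilimine over five centres, the nitrogen taking the beta hydrogen, giving an alkene and a sulfenamide.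

What would one expect from these groups before any calculation? The forecaster reasoned that N2 would carry substantial negative charge and serve as an internal base. It reasoned that the acyl group should weaken that basicity and raise the barrier. It thought that nitrogen should still take a hydrogen more readily than a sulfoxide oxygen. The forecaster argued that the cyclopentane ring should keep C3-S9 and C4-H4 nearly eclipsed, and that this would help the cyclic transition state. For the energy balance, the forecaster reasoned that the bonds lost and the bonds gained should roughly cancel. It expected the loss of the strong carbon-hydrogen bond to tip the step uphill in electronic energy.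

Now the height of the climb. For everything that comes next, unless the sentence names something else, read every energy as electronic energy at ωB97M-V/def2-TZVP on geometries from B3LYP-D3(BJ)/def2-SVP in the gas phase and every barrier as measured from the reactant at its lowest located minimum. The calculation lands on a barrier that comes to 32.2 kcal/mol in electronic energy above the reactant at its lowest located minimum at ωB97M-V/def2-TZVP//B3LYP-D3(BJ)/def2-SVP in the gas phase. The blind forecast of 26.0 kcal/mol for the barrier in electronic energy above the reactant at its lowest located minimum at ωB97M-V/def2-TZVP//B3LYP-D3(BJ)/def2-SVP in the gas phase turned out 6.2 kcal/mol too low.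

A chemist reading this will want to see how much the method matters. Level after level on the same structures (the saddle point and the minima on both sides, from B3LYP-D3(BJ)/def2-SVP), the barrier in electronic energy above the reactant at its lowest located minimum in the gas phase reads 21.7 kcal/mol at B3LYP-D3(BJ)/def2-SVP, 23.9 kcal/mol at B3LYP-D3(BJ)/6-31G(d), 25.7 kcal/mol at B3LYP-D3(BJ)/def2-TZVP, 27.7 kcal/mol at ωB97X-D/6-311+G(d,p) and 32.2 kcal/mol at ωB97M-V/def2-TZVP. One shift at a time, then. With B3LYP-D3(BJ)/def2-SVP as the reference, B3LYP-D3(BJ)/6-31G(d)//B3LYP-D3(BJ)/def2-SVP gives a barrier, counted from the reactant at its lowest located minimum, that is 2.2 kcal/mol higher, in electronic energy in the gas phase. Next, with B3LYP-D3(BJ)/def2-SVP as the reference, B3LYP-D3(BJ)/def2-TZVP//B3LYP-D3(BJ)/def2-SVP gives a barrier, counted from the reactant at its lowest located minimum, that is 4.0 kcal/mol higher, in electronic energy in the gas phase. And for the third, with B3LYP-D3(BJ)/def2-SVP as the reference, ωB97X-D/6-311+G(d,p)//B3LYP-D3(BJ)/def2-SVP gives a barrier, counted from the reactant at its lowest located minimum, that is 6.0 kcal/mol higher, in electronic energy in the gas phase.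

Last comes where the step leads. The path ends at a reaction energy of -4.0 kcal/mol in electronic energy between the minima at the two ends of the path at ωB97M-V/def2-TZVP//B3LYP-D3(BJ)/def2-SVP in the gas phase. The geometry's own level gives a reaction energy of -9.3 kcal/mol in electronic energy between the minima at the two ends of the path at B3LYP-D3(BJ)/def2-SVP in the gas phase. The calculation also has a reaction energy of 2.8 kcal/mol in electronic energy between the separate, relaxed molecules of the two sides at ωB97M-V/def2-TZVP//B3LYP-D3(BJ)/def2-SVP in the gas phase. The blind forecast of 6.0 kcal/mol for the reaction energy in electronic energy between the separate, relaxed molecules of the two sides at ωB97M-V/def2-TZVP//B3LYP-D3(BJ)/def2-SVP in the gas phase turned out 3.2 kcal/mol too high.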